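Which bonds have to be made and which have to be broken in `Br[C:5]#[N+:7][O-:1].COC(=O)[C:8]#[N:2]>>COC(=O)[c:8]1[o:1][n:7][c:5](Br)[n:2]1`? C5-N2 forms and O1-C8 forms, and each of these two new bonds runs from one partner to the other. C5-N7, drawn triple in the reactant, drops to a double bond. N2-C8, also drawn triple in its reactant, drops to a double bond. N7-O1 is drawn single on both sides of the arrow. Among the labelled atoms, each bond drawn on the left has a counterpart on the right.

What are the two molecules? The partner `Br[C:5]#[N+:7][O-:1]` is a nitrile oxide: C5 is triply bonded to N7, N7 carries a formal positive charge, and O1, bonded to N7, carries a formal negative charge. The partner `COC(=O)[C:8]#[N:2]` is a nitrile: C8 is triply bonded to N2, and C8 is also bonded to the carbonyl carbon of a methyl ester. The product is `COC(=O)[c:8]1[o:1][n:7][c:5](Br)[n:2]1`.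

The step drawn here, read from left to right, is a 1,3-dipolar cycloaddition of a nitrile oxide to a nitrile.

What sits on the atoms that react? C5 carries a bromine atom, and that is its one substituent. O1 is the end of the nitrile oxide and has N7 as its one neighbour in the reactant. N2 is the end of the nitrile and has C8 as its one neighbour. C8 carries the ester group, so the carbonyl carbon stands directly next to it, and the methyl group stands on the ester oxygen. All the hydrogens of the system are in that methyl group.

What does the product ring look like? Going round it from O1, the atoms are O1, N7, C5, N2 and C8, and C8 is bonded back to O1, so the drawn ring has five atoms. C5 stands between N7 and N2 and still carries the bromine atom. C8 stands between N2 and O1 and still carries the ester group. N2 is now bonded to both ring carbons, and O1 is bonded to N7 and C8.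

What lies between the two ends? At the saddle point the reacting atoms form a ring of five atoms, and C5-N2 and O1-C8 are the two bonds in the making there. A path was followed from this saddle point down to both ends.

Counted from the complex of the two partners, the energies are electronic, at B3LYP-D3(BJ)/def2-SVP in the gas phase; how far a bond has come is measured by the share made of its change in Wiberg bond order from end to end of the path.

This step's barrier is 14.1 kcal/mol and its reaction energy -54.3 kcal/mol.

The saddle point in numbers: C5-N2 2.02 Å (bond order 0.33) and O1-C8 2.25 Å (bond order 0.20).

22%: so far, on the mean, the two forming bonds have come at the saddle point; over 59 steps of the class, computed alike, the median is 21%, and the middle eight tenths run from 19% to 23%: this step lies at the upper edge of that span, within a point of its end.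

Cut in two at their median reaction energy, -52.5 kcal/mol, these steps part so: the more downhill half has its saddle points at a median of 20%, the other half at 22%: in this class the bonds have come less far at the saddle points of the more downhill steps; this step is of the more downhill half.

Its class beside two others computed alike, in the order of their median reaction energies; each gives that median and the median of how far the bonds have come at the saddle points: this step's class, 59 steps: -52.5 kcal/mol, 21%; a transfer of two hydrogens from formic acid to a carbonyl group, drawn as one step, 131 steps: -17.1 kcal/mol, 42%; a retro-Diels-Alder loss of an alkyne from a 7-oxanorbornadiene to a furan, 198 steps: +11.1 kcal/mol, 60%.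

Within 2 points of the median of this step's class: there lie eight of ten or more of its steps, and so much a next step of the class has to allow for; less far the more downhill that next step is.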